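`C[C:6](=O)[O:7]/[CH:1]=[C:2](/OC(F)(F)F)[C:8](C)=[O:5]>>C[C:6](=O)[O:5]/[C:8](C)=[C:2](/OC(F)(F)F)[CH:1]=[O:7]`

`C[C:6](=O)[O:7]/[CH:1]=[C:2](/CC#N)[C:8](C)=[O:5]>>C[C:6](=O)[O:5]/[C:8](C)=[C:2](/CC#N)[CH:1]=[O:7]`

The two reactions shown share their class: either one, taken from left to right as drawn, is a 1,5-shift of an acyl group between the two oxygens of an enol ester of a 1,3-dicarbonyl compound.

One change separates the two: C2 carries a trifluoromethoxy group in the trifluoromethoxy member and a cyanomethyl group in the cyanomethyl member. Left-hand side, both members: an enol ester. C1 bears one hydrogen and O7, O7 carries the acetyl group through its carbonyl carbon C6, C1 is double-bonded to C2, and C2 also bears C8, a ketone carbon with a methyl group and O5 as its carbonyl oxygen. Right-hand side, both members: an enol ester again, this time on the other oxygen. C6 is bonded to O5, C8 is double-bonded to C2, and C1 is an aldehyde carbon with O7 as its carbonyl oxygen. Bonds, the same in both members: O5-C6 forms and O7-C6 breaks. C8-C2 rises to a double bond, and so does C1-O7. O5-C8 drops to a single bond, and so does C2-C1. The changed group stands on C2 on both sides, so it is on an atom whose bonds change, next to C1 and C8. O5 and O7 are further off, each two bonds from C2.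

Right-hand side less left-hand side, taken between the reactant and the product, each at its lowest located minimum: that is either member's reaction energy; lower means more negative or less positive, and a lower member is named only where the two differ by more than 1.0 kcal/mol; the four numbers rest on the structures optimised at B3LYP-D3(BJ)/def2-SVP; neither the kind of energy nor the medium changes: each number is an electronic reaction energy in the gas phase.

At B3LYP-D3(BJ)/def2-SVP, 0.7 kcal/mol is computed as the reaction energy of the trifluoromethoxy member, 3.8 kcal/mol as that of the cyanomethyl member: the trifluoromethoxy member is lower in reaction energy by 3.1 kcal/mol.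

At ωB97M-V/def2-TZVP the trifluoromethoxy member shows a reaction energy of 1.2 kcal/mol, the cyanomethyl member one of 3.8 kcal/mol; the difference comes to 2.6 kcal/mol, and the lower value belongs to the trifluoromethoxy member.

On paper, the cyanomethyl member's reaction forwards and the trifluoromethoxy member's backwards add up to an exchange, whose energy is the cyanomethyl member's reaction energy less the trifluoromethoxy member's.

The trifluoromethoxy member's reaction energy shifts by +0.5 kcal/mol between B3LYP-D3(BJ)/def2-SVP and ωB97M-V/def2-TZVP; the cyanomethyl member's shifts by 0.0 kcal/mol: the difference goes from +3.1 kcal/mol to +2.6 kcal/mol, a change of 0.5 kcal/mol.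

In this class, where 310 pairs of 234 reactions are counted, this change of level shifts a reaction energy by 0.3 kcal/mol and the difference within a pair by 0.3 kcal/mol, median sizes; in eight pairs out of ten the difference changes by at most 0.8 kcal/mol; a lower member is named at B3LYP-D3(BJ)/def2-SVP in 83 pairs; at ωB97M-V/def2-TZVP that member stays lower in 56, gives way in none, and the call is too close in 27; this pair is part of that count.

Given a further pair from this class, take the difference at ωB97M-V/def2-TZVP to be its value at B3LYP-D3(BJ)/def2-SVP: within 0.8 kcal/mol of that value eight times out of ten; the lower member stays the lower in 56 of 83 pairs that can be ranked; here the difference is no steadier than a single reaction energy, whose median shift is 0.3 kcal/mol against 0.3 kcal/mol; what is measured is the change of level, not the error of either level.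

In this pair the difference changes by 0.5 kcal/mol, within the rule's 0.8 kcal/mol; the ranking is the same both times: the trifluoromethoxy member lies lower at B3LYP-D3(BJ)/def2-SVP and at ωB97M-V/def2-TZVP.

How often such an estimate holds was counted on some computed cases of the class; for further cases it may hold less often.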